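How does this reaction run as drawn, and how high is its barrier?

Begin with the groups on the reacting atoms, which can be read straight from the drawing: `C/[N:2]=[N+:5](\C)[N-:9]C1CC1.C1C[CH:6]=[CH:1]O1>>C[N:2]1[N:5](C)[N:9](C2CC2)[C@@H:6]2CCO[C@H:1]12`. As drawn, from left to right, this step is a 1,3-dipolar cycloaddition of an azimine to an alkene.

The azimine `C/[N:2]=[N+:5](\C)[N-:9]C1CC1` is a chain of three nitrogens. N2 at one end carries a methyl group and is joined by a double bond to N5. N5, the central atom, carries a second methyl group and a formal positive charge. N9 at the other end carries a cyclopropyl group and a formal negative charge, and a single bond joins it to N5.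

The alkene `C1C[CH:6]=[CH:1]O1` is a five-membered ring of four carbons and one oxygen. Its double bond lies between C1 and C6. C1 bears one hydrogen and the ring oxygen. C6 bears one hydrogen and a ring methylene group, and a second methylene group links that one to the oxygen.

The labels pair the ends of the two molecules: the N2 end of the azimine meets C1, the carbon on oxygen, and the N9 end meets C6. Two bonds form, N2-C1 and N9-C6. In the same step, N2-N5 drops to a single bond and C1-C6 drops to a single bond. At the saddle point the reacting atoms form a ring of five atoms, and the shape is exo.

The product `C[N:2]1[C@H:1]2OCC[C@H:6]2[N:9](C2CC2)[N:5]1C` holds a new ring of three nitrogens and two carbons, fused to the oxygen ring along C1-C6. C1 now bears N2, the ring oxygen and one hydrogen. C6 now bears N9, the ring methylene group and one hydrogen. All three nitrogens are neutral as drawn.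

Counted from the separated molecules: electronic energies, gas phase, geometries from B3LYP-D3(BJ)/def2-SVP throughout. 19.0 kcal/mol at M06-2X/def2-TZVP, 18.4 kcal/mol at ωB97M-V/def2-TZVP: this step's barrier moves by -0.6 kcal/mol between the two. That move has a median of -0.6 kcal/mol in its class (154 steps computed alike) and runs from -1.4 kcal/mol to +0.2 kcal/mol in eight of ten: this step lies inside that span. What to allow for on a next step of this class computed alike: 0.8 kcal/mol around the barrier at M06-2X/def2-TZVP with the class's median added, as in eight of ten or more of these steps. Tried on this step: 18.4 kcal/mol expected, 18.4 kcal/mol found at ωB97M-V/def2-TZVP: off by 0.0 kcal/mol, inside the allowance.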